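I start with what is drawn. The reactant is `Clc1ccc(/[CH:4]=[CH:1]/[CH2:9][O:3][CH:2]=[CH2:5])cc1`. C4 carries the chlorophenyl ring and is double-bonded to C1. C1 is joined to the methylene C9, and C9 hangs on the ether oxygen O3. On the other side of O3 sits a vinyl group, C2 with its terminal methylene C5. So I have an allyl part and a vinyl part, linked through one oxygen.

Now the product, `Clc1ccc([C@H:4]([CH2:5][CH:2]=[O:3])[CH:1]=[CH2:9])cc1`. C4 still carries the chlorophenyl ring, but it has four different neighbours now and is a stereocentre. C5 is attached to it. O3 has become the oxygen of an aldehyde on C2. C9 is a terminal methylene of a vinyl group.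

I commit to the bond list. C5-C4 forms. O3-C9 breaks. C2-O3 rises to a double bond. C9-C1 rises to a double bond. C5-C2 drops to a single bond. C1-C4 drops to a single bond. One bond forms, one breaks, and four change their order.

I count the reacting atoms: C4, C1, C9, O3, C2, C5. At the saddle point they form a ring of six atoms, and the calculation finds it as a chair. The saddle point and the minima on both sides were optimised at B3LYP-D3(BJ)/def2-SVP. Every other level is a single point on those structures.

What is open? How high is the barrier at the geometry's own level? How much does the number differ when I go to each other level? And what does the reaction energy do?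

I need a convention before any energy: what follows is electronic energy at B3LYP-D3(BJ)/def2-SVP in the gas phase wherever nothing else is named, with each barrier counted from the reactant at its lowest located minimum.

Shifts come before the absolute values. I keep the method and change the basis set: going from B3LYP-D3(BJ)/def2-SVP to B3LYP-D3(BJ)/def2-TZVP//B3LYP-D3(BJ)/def2-SVP, in electronic energy in the gas phase, lowers the barrier, counted from the reactant at its lowest located minimum, by 2.2 kcal/mol. Next level, and here going from B3LYP-D3(BJ)/def2-SVP to M06-2X/6-31G(d)//B3LYP-D3(BJ)/def2-SVP, in electronic energy in the gas phase, raises the barrier, counted from the reactant at its lowest located minimum, by 6.8 kcal/mol. Then the third: going from B3LYP-D3(BJ)/def2-SVP to PBE0-D3(BJ)/def2-SVP//B3LYP-D3(BJ)/def2-SVP, in electronic energy in the gas phase, raises the barrier, counted from the reactant at its lowest located minimum, by 3.4 kcal/mol. And the fourth: going from B3LYP-D3(BJ)/def2-SVP to ωB97X-D/def2-SVP//B3LYP-D3(BJ)/def2-SVP, in electronic energy in the gas phase, raises the barrier, counted from the reactant at its lowest located minimum, by 7.4 kcal/mol.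

Now the barriers themselves, in the same order of levels. In the calculation, the barrier in electronic energy above the reactant at its lowest located minimum in the gas phase, always with the saddle point and the minima on both sides as optimised at B3LYP-D3(BJ)/def2-SVP, comes to 28.3 kcal/mol at B3LYP-D3(BJ)/def2-SVP, 26.1 kcal/mol at B3LYP-D3(BJ)/def2-TZVP, 35.1 kcal/mol at M06-2X/6-31G(d), 31.7 kcal/mol at PBE0-D3(BJ)/def2-SVP and 35.7 kcal/mol at ωB97X-D/def2-SVP.

The reaction energies get their own pass. For the geometry's own level I note a reaction energy in electronic energy between the separate, relaxed molecules of the two sides at B3LYP-D3(BJ)/def2-SVP in the gas phase that comes to -12.0 kcal/mol. With the other basis set there is a reaction energy in electronic energy between the separate, relaxed molecules of the two sides at B3LYP-D3(BJ)/def2-TZVP//B3LYP-D3(BJ)/def2-SVP in the gas phase that comes to -11.7 kcal/mol. The next single point yields a reaction energy in electronic energy between the separate, relaxed molecules of the two sides at M06-2X/6-31G(d)//B3LYP-D3(BJ)/def2-SVP in the gas phase that comes to -12.7 kcal/mol. After it stands a reaction energy in electronic energy between the separate, relaxed molecules of the two sides at PBE0-D3(BJ)/def2-SVP//B3LYP-D3(BJ)/def2-SVP in the gas phase that comes to -13.2 kcal/mol. The remaining level has a reaction energy in electronic energy between the separate, relaxed molecules of the two sides at ωB97X-D/def2-SVP//B3LYP-D3(BJ)/def2-SVP in the gas phase that comes to -14.8 kcal/mol.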